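Start with what sits where in this reaction: `C[C@H:5]1[CH:9]=[C:3](C2CC2)[CH2:1][C:2]1=[O:6]>>C/[CH:5]=[CH:9]\[C:3](C1CC1)=[CH2:1].[C-:2]#[O+:6]`. The reactant is a five-membered cyclic ketone. C5 carries a methyl group and is bonded to the carbonyl carbon C2. C3 carries a cyclopropyl group and is double-bonded to C9, and C1 is the methylene between C3 and C2. What must change? C5-C2 and C1-C2 break, so C2 leaves with O6 as carbon monoxide. C5-C9 and C3-C1 each rise to a double bond, and C9-C3 drops to a single bond.

As drawn, from left to right, this step is a cheletropic loss of carbon monoxide from a cyclic ketone to a diene.

What would you predict from the structures alone? The forecaster reasoned that no radical intermediate would be needed. It expected the cost to lie in two carbon-carbon bonds stretching in a single transition state. It judged that the methyl and cyclopropyl groups would help only modestly. The forecaster reasoned that trading two carbon-carbon bonds and a carbonyl for a conjugated diene and the triple bond of carbon monoxide would be close to balanced. It expected the products to lie above the reactant in electronic energy, since the entropy gain would not appear there.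

So how high is the climb? Fix the convention for your numbers now: unless something else is named, an energy here is an electronic energy at ωB97M-V/def2-TZVP on geometries from B3LYP-D3(BJ)/def2-SVP in the gas phase, and a barrier is counted from the reactant at its lowest located minimum. The calculation arrives at a barrier in electronic energy above the reactant at its lowest located minimum at ωB97M-V/def2-TZVP//B3LYP-D3(BJ)/def2-SVP in the gas phase that comes to 60.4 kcal/mol. The blind forecast of 49.0 kcal/mol for the barrier in electronic energy above the reactant at its lowest located minimum at ωB97M-V/def2-TZVP//B3LYP-D3(BJ)/def2-SVP in the gas phase lies 11.4 kcal/mol under the calculated value.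

One saddle point can carry several correct numbers, so walk through them with me. Zero-point energy is the vibrational energy a molecule keeps even at its lowest vibrational level. The next entry is a barrier in electronic energy with zero-point energy above the reactant at its lowest located minimum at ωB97M-V/def2-TZVP//B3LYP-D3(BJ)/def2-SVP in the gas phase that comes to 57.9 kcal/mol. Then comes a barrier in enthalpy above the reactant at its lowest located minimum at ωB97M-V/def2-TZVP//B3LYP-D3(BJ)/def2-SVP in the gas phase that comes to 58.3 kcal/mol. After that you meet a barrier in free energy (harmonic, 1 atm) above the reactant at its lowest located minimum at ωB97M-V/def2-TZVP//B3LYP-D3(BJ)/def2-SVP in the gas phase that comes to 57.7 kcal/mol. Its companion is a barrier in free energy (harmonic, 1 M) above the reactant at its lowest located minimum at ωB97M-V/def2-TZVP//B3LYP-D3(BJ)/def2-SVP in the gas phase that comes to 57.7 kcal/mol. And the low modes? Here you find a barrier in free energy (low modes after Grimme, 1 atm) above the reactant at its lowest located minimum at ωB97M-V/def2-TZVP//B3LYP-D3(BJ)/def2-SVP in the gas phase that comes to 57.6 kcal/mol, and beside it a barrier in free energy (low modes after Grimme, 1 M) above the reactant at its lowest located minimum at ωB97M-V/def2-TZVP//B3LYP-D3(BJ)/def2-SVP in the gas phase that comes to 57.6 kcal/mol.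

Now keep the geometries and change the method. On the geometries optimised at B3LYP-D3(BJ)/def2-SVP, the saddle point's and those of the minima on both sides, the barrier in electronic energy above the reactant at its lowest located minimum in the gas phase comes to 57.1 kcal/mol at B3LYP-D3(BJ)/def2-SVP, 59.3 kcal/mol at M06-2X/6-31G(d), 66.2 kcal/mol at ωB97X-D/def2-SVP, 62.4 kcal/mol at ωB97X-D/def2-TZVP and 60.4 kcal/mol at ωB97M-V/def2-TZVP. Compare each with the level that supplied the geometries. Going from B3LYP-D3(BJ)/def2-SVP to M06-2X/6-31G(d)//B3LYP-D3(BJ)/def2-SVP, in electronic energy in the gas phase, raises the barrier, counted from the reactant at its lowest located minimum, by 2.2 kcal/mol. Likewise, going from B3LYP-D3(BJ)/def2-SVP to ωB97X-D/def2-SVP//B3LYP-D3(BJ)/def2-SVP, in electronic energy in the gas phase, raises the barrier, counted from the reactant at its lowest located minimum, by 9.1 kcal/mol. In the same way, going from B3LYP-D3(BJ)/def2-SVP to ωB97X-D/def2-TZVP//B3LYP-D3(BJ)/def2-SVP, in electronic energy in the gas phase, raises the barrier, counted from the reactant at its lowest located minimum, by 5.3 kcal/mol.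

Where does the step end up? The calculation places the end of the path at a reaction energy in electronic energy between the minima at the two ends of the path at ωB97M-V/def2-TZVP//B3LYP-D3(BJ)/def2-SVP in the gas phase that comes to 25.1 kcal/mol. Beside it stands a reaction energy in electronic energy between the minima at the two ends of the path at B3LYP-D3(BJ)/def2-SVP in the gas phase that comes to 28.9 kcal/mol. Now let the diene and carbon monoxide part company. You then have a reaction energy in electronic energy between the separate, relaxed molecules of the two sides at ωB97M-V/def2-TZVP//B3LYP-D3(BJ)/def2-SVP in the gas phase that comes to 26.9 kcal/mol. The blind forecast of 20.0 kcal/mol for the reaction energy in electronic energy between the separate, relaxed molecules of the two sides at ωB97M-V/def2-TZVP//B3LYP-D3(BJ)/def2-SVP in the gas phase lies 6.9 kcal/mol under the calculated value.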